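Study note, groups on and next to the reacting atoms, read straight off the drawing: `COC(=O)[C:9]1=[CH:10][C@@H:4]2[O:11][C:8](=O)[C@H:2]1[CH:7]=[C:5]2C(C)=O>>COC(=O)[c:9]1[cH:10][cH:4][c:5](C(C)=O)[cH:7][cH:2]1.O=[C:8]=[O:11]`. The step drawn here, read from left to right, is a retro-Diels-Alder loss of carbon dioxide from the bicyclic adduct of a 2-pyrone and an alkyne. The reactant is a bicycle whose two bridgeheads are C2 and C4, each carrying one hydrogen. Three bridges of two atoms each span them. One is the lactone unit: C8 bears the carbonyl oxygen and is bonded to C2, and the ring oxygen O11 is bonded to C4. The second is the alkene C9-C10, with the methyl ester on C9, the carbon bonded to C2, and a hydrogen on C10, the carbon bonded to C4. The third is the alkene C7-C5, with a hydrogen on C7, the carbon bonded to C2, and the acetyl group on C5, the carbon bonded to C4. The two alkene bridges and the bridgeheads make up a six-membered carbocycle, a cyclohexadiene, and the lactone unit spans it. Two bonds break, C2-C8 and C4-O11, one at each bridgehead. C8 and O11 leave as carbon dioxide, in which O11-C8 rises to a double bond. New in the other product is a benzene ring: C2-C9, C2-C7, C10-C4 and C4-C5 gain double-bond character, and the methyl ester and the acetyl group now stand para to each other on that ring. Both barriers count from the reactant at its lowest located minimum, at B3LYP-D3(BJ)/def2-SVP in the gas phase, with geometries and harmonic frequencies of that level; in this class one molecule passes through the saddle point. The energy that vibrations keep at absolute zero, the zero-point energy, differs between starting point and saddle point: that difference is added to the electronic barrier. For this step the calculation gives 17.1 kcal/mol in electronic energy and 15.3 kcal/mol with zero-point energy: its correction is -1.8 kcal/mol. Counted over 356 of the class's steps, the correction has a median of -1.7 kcal/mol; the middle four fifths reach from -1.9 kcal/mol to -1.5 kcal/mol; the step told here lies inside that range. The rule to carry over: electronic barrier less 1.7 kcal/mol gives the barrier with zero-point energy, within 0.2 kcal/mol for at least four in five counted steps. For this step the median correction gives 15.4 kcal/mol, the computed barrier 15.3 kcal/mol: a gap of 0.1 kcal/mol, inside the margin.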